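The ring of atoms in which the bonds change belongs to this reaction: `C1CC1[N+:1](=[CH2:3])[O-:4].C1[CH:9]=[CH:6]1>>C1CC1[N:1]1[CH2:3][C@H:9]2C[C@H:6]2[O:4]1`. At the saddle point the reacting atoms form a ring of five, running C3, N1, O4, C6, C9 and back to C3, and the shape is endo.

What does the left side bring to that ring? One partner is a nitrone. N1 carries a cyclopropyl group, a double bond to the methylene carbon C3 and a single bond to O4, with a formal plus charge on N1 and a formal minus charge on O4. So C3, N1 and O4 make a chain of three atoms, and its two ends, C3 and O4, are the atoms that take up new bonds.

What does the right side bring? The other partner is cyclopropene, a three-membered ring with the double bond C9-C6 and one methylene carbon as its third corner. C9 and C6 each carry one hydrogen.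

Which atoms meet? The product as drawn settles this: C3 is joined to C9, and O4 is joined to C6. So two bonds form, C3-C9 and O4-C6, in the same step. C3-N1 drops to a single bond, and C9-C6 drops to a single bond.

What stays as it was? The three-membered ring built on C9 and C6 is still there in the product, and so is the cyclopropyl group on N1. N1 and O4 remain bonded to one another, both neutral as drawn in the product. C9 and C6 are drawn there as stereocentres.

How high is the saddle point of this step, and how far does that height differ from one calculation to the next?

Each number in a solvent rests on single points at the gas-phase geometries, in electronic energy at B3LYP-D3(BJ)/def2-SVP, and is set against the gas phase; the barrier is counted from the complex of the two partners; up to 0.5 kcal/mol counts as about the same. For this step the calculation arrives at a barrier of 7.5 kcal/mol in the gas phase.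

With the conductor-like model, acetonitrile raises the barrier by 0.9 kcal/mol; toluene raises it by 0.5 kcal/mol: the second counts as about the same as in the gas phase. With SMD, acetonitrile raises the barrier by 0.7 kcal/mol; toluene raises it by 0.4 kcal/mol: the second counts as about the same as in the gas phase. Which of the two continuum models is used, the conductor-like one or SMD, moves the barrier by no more than 0.5 kcal/mol for either solvent.

Charges are IAO charges. The labelled atoms are N1, C3 and O4 of the nitrone and C9 and C6 of the cyclopropene; C3-C9 and O4-C6 form at them, C3-N1 and C9-C6 drop to single bonds, and N1-O4 is drawn single on both sides. At the transition state the labelled atoms bear 0.18 e less charge, signs aside, than at the reactant end of the path. Take 100 steps computed alike whose labelled atoms bear over 0.10 e less charge, signs aside, at the transition state: acetonitrile in the conductor-like model lowers the barrier in 31 of them, leaves it about the same in 36 and raises it in 33; this step is among the 33 with the higher barrier; in SMD acetonitrile raises this step's barrier.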